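`N#CC[CH:2]=[CH2:6].O=[N+]([O-])c1cccc([C:5](=[O:7])[O:10][OH:3])c1>>N#CC[C@H:2]1[CH2:6][O:3]1.O=[N+]([O-])c1cccc([C:5]([OH:7])=[O:10])c1`

`FC(F)(F)[CH:2]=[CH2:6].O=[N+]([O-])c1cccc([C:5](=[O:7])[O:10][OH:3])c1>>FC(F)(F)[C@H:2]1[CH2:6][O:3]1.O=[N+]([O-])c1cccc([C:5]([OH:7])=[O:10])c1`

Each of the two reactions drawn here, read from left to right, is an epoxidation of an alkene by a peracid (the Prilezhaev reaction).

The single change between the two structures is the group on C2, an atom that gains a bond in the reaction. In the cyanomethyl member, C2 carries a methylene carbon bearing a cyano group; in the trifluoromethyl member, C2 carries a carbon bearing three fluorines. Each alkene has a double bond between C2 and C6, and C6 is a methylene end with no substituent. The partner is the same in both members: a benzene ring with a nitro group meta to the peracid carbon C5. C5 is double-bonded to O7 and single-bonded to O10, and the chain runs on from O10 to O3 and then to H3. For both members the bond changes are the same. C6-O3 forms, C2-O3 forms and H3-O7 forms. O3-H3 breaks and O3-O10 breaks. C6-C2 drops to a single bond, C5-O7 drops to a single bond, and O10-C5 rises to a double bond. Each alkene becomes an epoxide, a three-membered ring of two carbons and one oxygen, which still carries the cyanomethyl or trifluoromethyl group. The peracid becomes the matching carboxylic acid, meta-nitrobenzoic acid, in both members.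

The two barriers have one kind of zero: the separated molecules; all barriers here are electronic energies in the gas phase; the geometries come from B3LYP-D3(BJ)/def2-SVP for both levels; at 1.0 kcal/mol or less a gap counts as too close to call.

The barriers at M06-2X/def2-TZVP are 28.5 kcal/mol for the cyanomethyl member and 31.9 kcal/mol for the trifluoromethyl member; between the two lies a gap of 3.4 kcal/mol, the cyanomethyl member being the lower.

The cyanomethyl member comes to a barrier of 24.2 kcal/mol at ωB97M-V/def2-TZVP, the trifluoromethyl member to one of 27.6 kcal/mol: the two lie 3.4 kcal/mol apart, and the cyanomethyl member has the lower barrier.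

Set against M06-2X/def2-TZVP, ωB97M-V/def2-TZVP moves the cyanomethyl member's barrier by -4.3 kcal/mol and the trifluoromethyl member's by -4.3 kcal/mol; the gap, the trifluoromethyl member's barrier less the cyanomethyl member's, stays at +3.4 kcal/mol: no move, to the tenth.

Over 570 counted pairs, made of 412 reactions of this class, the median size of a barrier's move is 4.1 kcal/mol, that of a gap's move 0.2 kcal/mol; 0.5 kcal/mol or less holds for eight of ten gaps; the order that is called at M06-2X/def2-TZVP, in 443 pairs, stands at ωB97M-V/def2-TZVP in 422, is turned round in none and is too close to call in 21; this pair is one of those counted.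

Should a further pair of this class come up, the gap at ωB97M-V/def2-TZVP is usually found within 0.5 kcal/mol of the gap at M06-2X/def2-TZVP; against a gap's 0.2 kcal/mol, a barrier's own median move is 4.1 kcal/mol: twice as much or more; how true either level is lies outside these numbers.

For this pair the gap's move is 0.0 kcal/mol: within the 0.5 kcal/mol of eight in ten; and the order stands: the lower barrier is the cyanomethyl member's at M06-2X/def2-TZVP and at ωB97M-V/def2-TZVP.

How often such an estimate holds was counted on some computed cases of the class; for further cases it may hold less often.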